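The bonds to be made stand in the reaction as drawn: `CO[c:5]1o[cH:6][cH:3][cH:1]1.C/[N:4]=[CH:2]/c1ccoc1>>CO[C@@:5]12O[C@@H:6]([CH:3]=[CH:1]1)[N:4](C)[C@H:2]2c1ccoc1`. C5-C2 forms, and C6-N4 forms. Which bonds have to be broken? In the drawing, none outright: C5-C1, C3-C6 and C2-N4 each drop to a single bond, and C1-C3 rises to a double bond. Now read the partners. In the five-membered ring of `CO[c:5]1[cH:1][cH:3][cH:6]o1`, C5 and C6 are the two carbons next to the oxygen, and C5 carries the methoxy group. In `C/[N:4]=[CH:2]/c1ccoc1`, C2 and N4 are the two ends of the double bond, and N4 carries a methyl group. Look at `CO[C@:5]12[CH:1]=[CH:3][C@H:6](O1)[N:4](C)[C@H:2]2c1ccoc1` and you see that the ring oxygen now bridges C5 and C6. As drawn, from left to right, this step is a hetero-Diels-Alder reaction of a diene with a heterodienophile.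

Now go to the saddle point. There the reacting atoms form a ring of six atoms, and the shape is endo. It was located, along with the minima on both sides, at B3LYP-D3(BJ)/def2-SVP in the gas phase. Every other level in this case is a single point on those geometries. So what do you ask? How high is the barrier at each level? How far apart do the levels put it?

Unless something else is named, an energy here is an electronic energy at B3LYP-D3(BJ)/def2-SVP in the gas phase and a barrier is counted from the separated molecules. Start with the level of the geometry, where the calculation finds a barrier of 27.0 kcal/mol in electronic energy above the separated molecules at B3LYP-D3(BJ)/def2-SVP in the gas phase. Keep that number in mind. The first single point gives a barrier of 27.2 kcal/mol in electronic energy above the separated molecules at M06-2X/6-31G(d)//B3LYP-D3(BJ)/def2-SVP in the gas phase. The second single point comes to a barrier of 31.2 kcal/mol in electronic energy above the separated molecules at ωB97X-D/6-311+G(d,p)//B3LYP-D3(BJ)/def2-SVP in the gas phase.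

And the reaction energy, taken across the same levels? At the level of the geometry you get a reaction energy of -0.4 kcal/mol in electronic energy between the separate, relaxed molecules of the two sides at B3LYP-D3(BJ)/def2-SVP in the gas phase. The first single point has a reaction energy of -6.4 kcal/mol in electronic energy between the separate, relaxed molecules of the two sides at M06-2X/6-31G(d)//B3LYP-D3(BJ)/def2-SVP in the gas phase. The second single point has a reaction energy of -4.4 kcal/mol in electronic energy between the separate, relaxed molecules of the two sides at ωB97X-D/6-311+G(d,p)//B3LYP-D3(BJ)/def2-SVP in the gas phase.

Now set each barrier against the reference. How large is each shift? With B3LYP-D3(BJ)/def2-SVP as the reference, M06-2X/6-31G(d)//B3LYP-D3(BJ)/def2-SVP moves the barrier, counted from the separated molecules, by no more than 0.2 kcal/mol, in electronic energy in the gas phase: the two values count as about the same. Take the second single point in the same way: with B3LYP-D3(BJ)/def2-SVP as the reference, ωB97X-D/6-311+G(d,p)//B3LYP-D3(BJ)/def2-SVP gives a barrier, counted from the separated molecules, that is 4.2 kcal/mol higher, in electronic energy in the gas phase.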